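What sits on the reacting atoms? The reaction as drawn is `C1C[C:3](=[CH2:9])[C:1]1=[CH2:4].FC[CH:5]=[O:6]>>FC[C@H:5]1[CH2:4][C:1]2=[C:3](CC2)[CH2:9][O:6]1`. C4 and C9 are methylene ends that carry nothing but hydrogen, C4 on C1 and C9 on C3, and C1 and C3 are neighbours in a four-membered ring. C5 is an aldehyde carbon with a fluoromethyl group on it, and O6 is its oxygen. As drawn, from left to right, this step is a hetero-Diels-Alder reaction of a diene with a heterodienophile. What has to change? C4-C5 and C9-O6 form, and a six-membered ring closes onto the four-membered one. C1-C3 rises to a double bond, while C4-C1, C3-C9 and C5-O6 each drop to a single bond. The transition state is endo, and its reacting atoms form a ring of six atoms.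

How high should the climb be, going by the structures alone? The forecaster reasoned that the four-membered ring would hold the diene in the shape it needs. It reasoned that no conformational penalty would be paid. The forecaster thought the fluoromethyl group should lower the acceptor orbital of the carbonyl and help attack at C5. It expected the strong carbonyl pi bond to push back against that help. And the energy of the whole step? The forecaster reasoned that two pi bonds would give way to two new single bonds. It expected the double bond moved into the small ring to take back part of that gain. The forecaster concluded that the step should be moderately exothermic.

Before any number, which energy and which zero? Here the level is ωB97M-V/def2-TZVP//B3LYP-D3(BJ)/def2-SVP in the gas phase, the energies are given in electronic energy and a barrier is counted from the separated molecules, unless something else is named. The calculation finds a barrier that comes to 21.5 kcal/mol above the separated molecules, in electronic energy at ωB97M-V/def2-TZVP//B3LYP-D3(BJ)/def2-SVP in the gas phase. The blind forecast of 23.0 kcal/mol for the barrier in electronic energy above the separated molecules at ωB97M-V/def2-TZVP//B3LYP-D3(BJ)/def2-SVP in the gas phase was 1.5 kcal/mol too high, which counts as a hit.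

Does one number serve for every kind of energy? The first correction leaves a barrier that comes to 24.3 kcal/mol above the separated molecules, in electronic energy with zero-point energy at ωB97M-V/def2-TZVP//B3LYP-D3(BJ)/def2-SVP in the gas phase. Next comes a barrier that comes to 23.1 kcal/mol above the separated molecules, in enthalpy at ωB97M-V/def2-TZVP//B3LYP-D3(BJ)/def2-SVP in the gas phase. A rate asks for the free energy of activation, the difference in free energy between the saddle point and the starting state. For this step the calculation reports a barrier that comes to 37.8 kcal/mol above the separated molecules, in free energy (harmonic, 1 atm) at ωB97M-V/def2-TZVP//B3LYP-D3(BJ)/def2-SVP in the gas phase. What does the handling of the low modes do to that? It leaves a barrier that comes to 37.7 kcal/mol above the separated molecules, in free energy (low modes after Grimme, 1 atm) at ωB97M-V/def2-TZVP//B3LYP-D3(BJ)/def2-SVP in the gas phase. And the standard state? Here the count shows a barrier that comes to 35.9 kcal/mol above the separated molecules, in free energy (harmonic, 1 M) at ωB97M-V/def2-TZVP//B3LYP-D3(BJ)/def2-SVP in the gas phase. With both choices made, there remains a barrier that comes to 35.8 kcal/mol above the separated molecules, in free energy (low modes after Grimme, 1 M) at ωB97M-V/def2-TZVP//B3LYP-D3(BJ)/def2-SVP in the gas phase.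

From where is all this counted? The two partners can rest in a complex at the reactant end of the path, and that minimum is a zero of its own. From it the climb shows a barrier that comes to 26.8 kcal/mol above the complex of the two partners, in electronic energy at ωB97M-V/def2-TZVP//B3LYP-D3(BJ)/def2-SVP in the gas phase. The same minimum also gives a barrier that comes to 31.7 kcal/mol above the complex of the two partners, in free energy (harmonic, 1 atm) at ωB97M-V/def2-TZVP//B3LYP-D3(BJ)/def2-SVP in the gas phase.

Where does the step lead? The step has a reaction energy of -26.2 kcal/mol between the separate, relaxed molecules of the two sides, in electronic energy at ωB97M-V/def2-TZVP//B3LYP-D3(BJ)/def2-SVP in the gas phase. The blind forecast of -24.0 kcal/mol for the reaction energy in electronic energy between the separate, relaxed molecules of the two sides at ωB97M-V/def2-TZVP//B3LYP-D3(BJ)/def2-SVP in the gas phase was 2.2 kcal/mol too high. The path shows a reaction energy of -19.3 kcal/mol between the minima at the two ends of the path, in electronic energy at ωB97M-V/def2-TZVP//B3LYP-D3(BJ)/def2-SVP in the gas phase. Its ends also show a reaction energy of -16.6 kcal/mol between the minima at the two ends of the path, in electronic energy at B3LYP-D3(BJ)/def2-SVP in the gas phase.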